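I start with the drawing: `C/[CH:2]=[CH:6]/[CH:7]=[CH:1]/C=O.c1coc([CH:9]=[O:4])n1>>C[C@@H:2]1[CH:6]=[CH:7][C@H:1](C=O)[C@@H:9](c2ncco2)[O:4]1`. A methyl group sits on C2, at one end of the chain of four carbons. A formyl group sits on C1, at the other end. C6 and C7 lie between them and carry only hydrogen. In the partner, C9 is double-bonded to O4. C9 also stands on a five-membered ring, on the ring carbon between the oxygen and the nitrogen.

The step drawn here, read from left to right, is a hetero-Diels-Alder reaction of a diene with a heterodienophile.

Two bonds must form: C1-C9 and C2-O4. The product ring is six-membered and holds C1, C7, C6, C2, O4 and C9. C7-C6 rises to a double bond. C1-C7 drops to a single bond. C6-C2 drops to a single bond. C9-O4 drops to a single bond. The transition state in the calculation is exo, and it has the formyl group on C1 turned s-trans to the reacting C1-C7 double bond.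

How high is the climb to it? And which number do I call the barrier? I fix my reference now. Unless the sentence names something else, read every energy as electronic energy at ωB97M-V/def2-TZVP on geometries from B3LYP-D3(BJ)/def2-SVP in the gas phase and every barrier as measured from the separated molecules. I begin with the bare number, and the calculation gives a barrier of 21.2 kcal/mol above the separated molecules, in electronic energy at ωB97M-V/def2-TZVP//B3LYP-D3(BJ)/def2-SVP in the gas phase.

Now I change the kind of energy, one step at a time. Zero-point energy comes in, and I have a barrier of 22.9 kcal/mol above the separated molecules, in electronic energy with zero-point energy at ωB97M-V/def2-TZVP//B3LYP-D3(BJ)/def2-SVP in the gas phase. The enthalpy of activation is the enthalpy of the saddle point minus the enthalpy of the separated molecules. Here I write down a barrier of 22.1 kcal/mol above the separated molecules, in enthalpy at ωB97M-V/def2-TZVP//B3LYP-D3(BJ)/def2-SVP in the gas phase.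

The harmonic treatment gives a barrier of 36.6 kcal/mol above the separated molecules, in free energy (harmonic, 1 atm) at ωB97M-V/def2-TZVP//B3LYP-D3(BJ)/def2-SVP in the gas phase. I treat the low modes differently and get a barrier of 37.1 kcal/mol above the separated molecules, in free energy (low modes after Grimme, 1 atm) at ωB97M-V/def2-TZVP//B3LYP-D3(BJ)/def2-SVP in the gas phase. Then I change the standard state. The harmonic route arrives at a barrier of 34.7 kcal/mol above the separated molecules, in free energy (harmonic, 1 M) at ωB97M-V/def2-TZVP//B3LYP-D3(BJ)/def2-SVP in the gas phase. The Grimme route arrives at a barrier of 35.2 kcal/mol above the separated molecules, in free energy (low modes after Grimme, 1 M) at ωB97M-V/def2-TZVP//B3LYP-D3(BJ)/def2-SVP in the gas phase.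

Now I keep the structures and change the method. Level after level on the same structures (the saddle point and the minima on both sides, from B3LYP-D3(BJ)/def2-SVP), the barrier in electronic energy above the separated molecules in the gas phase reads 15.4 kcal/mol at B3LYP-D3(BJ)/def2-SVP, 25.6 kcal/mol at B3LYP/6-31G(d), 15.8 kcal/mol at B3LYP-D3(BJ)/6-31G(d), 23.7 kcal/mol at ωB97X-D/def2-TZVP and 21.2 kcal/mol at ωB97M-V/def2-TZVP. I take the shifts against the geometry's own level one at a time. In electronic energy in the gas phase, the change from B3LYP-D3(BJ)/def2-SVP to B3LYP/6-31G(d)//B3LYP-D3(BJ)/def2-SVP raises the barrier, counted from the separated molecules, by 10.2 kcal/mol. Next, in electronic energy in the gas phase, the change from B3LYP-D3(BJ)/def2-SVP to B3LYP-D3(BJ)/6-31G(d)//B3LYP-D3(BJ)/def2-SVP moves the barrier, counted from the separated molecules, by 0.4 kcal/mol: the two values count as about the same. Then, in electronic energy in the gas phase, the change from B3LYP-D3(BJ)/def2-SVP to ωB97X-D/def2-TZVP//B3LYP-D3(BJ)/def2-SVP raises the barrier, counted from the separated molecules, by 8.3 kcal/mol.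

That settles the climb for me. Where does the step lead? The step has a reaction energy of -13.1 kcal/mol between the minima at the two ends of the path, in electronic energy at B3LYP-D3(BJ)/def2-SVP in the gas phase. The calculation has a reaction energy of -20.9 kcal/mol between the minima at the two ends of the path, in electronic energy at ωB97M-V/def2-TZVP//B3LYP-D3(BJ)/def2-SVP in the gas phase.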